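`C[C@@H:5]1[CH2:9][C:3](CC#N)=[N:2]1>>C/[CH:5]=[N:2]\[C:3](CC#N)=[CH2:9]`

`C[C:3]1=[N:2][C@H:5](C)[CH2:9]1>>C[C:3](/[N:2]=[CH:5]\C)=[CH2:9]`

Taken from left to right as drawn, the one reaction is a four-electron ring opening of a 1-azetine and so is the other.

One change between the two: C3 carries a cyanomethyl group in the cyanomethyl member and a methyl group in the methyl member. Left-hand side of each: a four-membered ring of N2, C3, C9 and C5, with a double bond at C3-N2. Right-hand side of each: an open chain joining C9 to C3, C3 to N2 and N2 to C5. Gone on the right: the ring, with C9-C5, the one bond that breaks. No new pair of atoms is joined. C3-N2 drops to a single bond, while C9-C3 and N2-C5 each rise to a double bond. The varied group stands on C3 on both sides: directly on an atom whose bonds change, and next to C9, one end of the broken bond.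

Which member has the lower, that is the more negative, reaction energy is said only for differences above 1.0 kcal/mol; a reaction energy is, for both members, the difference between the reactant and the product, each at its lowest located minimum, left-hand side subtracted from right-hand side; reactants and products keep the structures optimised at B3LYP-D3(BJ)/def2-SVP, at whichever level their energy is computed; the reaction energies compared are electronic ones, for the gas phase.

At B3LYP-D3(BJ)/def2-SVP, -5.9 kcal/mol is computed as the reaction energy of the cyanomethyl member, -3.5 kcal/mol as that of the methyl member: a difference of 2.4 kcal/mol, and the cyanomethyl member lies lower.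

At ωB97M-V/def2-TZVP the reaction energy of the cyanomethyl member is -1.9 kcal/mol and that of the methyl member 0.4 kcal/mol; the two differ by 2.3 kcal/mol, with the cyanomethyl member the lower.

On paper, the methyl member's reaction forwards and the cyanomethyl member's backwards add up to an exchange, whose energy is the methyl member's reaction energy less the cyanomethyl member's.

The cyanomethyl member's reaction energy shifts by +4.0 kcal/mol between B3LYP-D3(BJ)/def2-SVP and ωB97M-V/def2-TZVP; the methyl member's shifts by +3.9 kcal/mol; that takes the difference from +2.4 kcal/mol to +2.3 kcal/mol: a change of 0.1 kcal/mol.

Within the class (399 counted pairs from 336 reactions), signs aside, the median is 5.2 kcal/mol for a reaction energy's shift and 0.8 kcal/mol for a difference's change, and 1.6 kcal/mol bounds the change in eight pairs out of ten; a lower member can be named at B3LYP-D3(BJ)/def2-SVP in 308 pairs: at ωB97M-V/def2-TZVP the same member is lower in 261, the other in none, and the call is too close in 47; this pair was itself counted.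

For a pair of the class that was not counted, no correction is applied: the difference at B3LYP-D3(BJ)/def2-SVP is taken over at ωB97M-V/def2-TZVP, and eight times out of ten that misses by 1.6 kcal/mol or less; in 261 of the 308 ranked pairs the lower member stays the same; single reaction energies are shifted at least twice as much, 5.2 kcal/mol against 0.8 kcal/mol in the median; the accuracy of either level is not what these counts test.

Carried over unchanged, this pair's difference would be off by 0.1 kcal/mol, within the 1.6 kcal/mol allowed; at B3LYP-D3(BJ)/def2-SVP as at ωB97M-V/def2-TZVP, the lower reaction energy belongs to the cyanomethyl member.

How often such an estimate holds was counted on some computed cases of the class; for further cases it may hold less often.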